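Bonds to make and break in `N[CH2:7]N.N[CH:1]=[O:2]>>N[C@@H:1]([OH:2])[CH:7](N)N`: C7-C1 and H7-O2 form, C7-H7 breaks. A class means here the same pattern of bonds that form, break or change their order, between the same elements; its members are steps of two public data sets, computed anew.

Note to self, who is who. The first molecule is methanediamine, `N[CH2:7]N`: a single saturated carbon, C7, with two amino groups and two hydrogens, one of them named H7. C7 has only single bonds. The second molecule is formamide, `N[CH:1]=[O:2]`: C1 carries an amino group, one hydrogen and O2, and C1-O2 is drawn as a double bond. O2 bears nothing else. Both molecules are neutral as drawn, and neither contains a ring.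

The step is an addition across the carbonyl group of formamide. The two atoms of C7-H7 end up on the two ends of the carbon-oxygen double bond, C7 on C1 and the former H7 on O2. C1-O2 drops to a single bond. H7 starts on a carbon and ends on an oxygen. All three amino groups stay on their carbons as drawn, and the second hydrogen on C7 and the hydrogen on C1 stay in place too. Two molecules combine into one, and no atom is lost.

New in the open-chain product, `N[CH:7](N)[C@@H:1](N)[OH:2]`, is the carbon-carbon bond C7-C1. C1 now bears a hydroxyl group made of O2 and the former H7, next to its amino group and its hydrogen, and it is drawn as a stereocentre. C7 now bears C1, its two amino groups and one hydrogen.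

At the saddle point the reacting atoms C7, C1, O2 and H7 form a ring of four atoms.

The geometries come from B3LYP-D3(BJ)/def2-SVP; the barriers, electronic energies in the gas phase, count from the separated molecules. At B3LYP/def2-SVP this step's barrier is 78.8 kcal/mol, at B3LYP-D3(BJ)/def2-SVP 74.7 kcal/mol: a move by -4.1 kcal/mol. For that change the class's median is -4.8 kcal/mol over 89 steps computed alike; eight of ten lie between -6.6 kcal/mol and -3.8 kcal/mol; this step lies inside that span. The barrier at B3LYP/def2-SVP with the class's median added came within 1.8 kcal/mol of the barrier at B3LYP-D3(BJ)/def2-SVP in eight of ten or more of these steps: allow for as much on a next step of the class. On this step itself 78.8 kcal/mol with the median added gives 74.0 kcal/mol, 0.7 kcal/mol from the 74.7 kcal/mol at B3LYP-D3(BJ)/def2-SVP: within that allowance; taken as it is, the barrier at B3LYP/def2-SVP misses that at B3LYP-D3(BJ)/def2-SVP by 4.1 kcal/mol; this step is one of the 89 steps counted.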